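A: The forecaster had the drawn structures and the list of changing bonds in front of it, and no number from the calculation. The step as drawn: `[N:9]([C@@H]1CC[C@@H](N[C@@H]2C[C@H]2c2ccccc2)C1(C)C)(CCC[CH2:6][Br:4])[C@H]1[C@@H](C1)c1ccccc1>>c1cc([C@H]2[C@H](N[C@H]3C(C)(C)[C@@H](CC3)[N+:9]3([C@H]4[C@H](c5ccccc5)C4)[CH2:6]CCC3)C2)ccc1.[Br-:4]`

B: What does the drawing give us?

A: The drawing shows a displacement of bromide by an amine of the same chain, which closes a ring.

B: Read the atoms for me.

A: N9 carries a cyclopentane ring with a gem-dimethyl carbon beside the point of attachment, a phenyl-bearing cyclopropyl ring and a chain of four carbons. C6 ends that chain and bears Br4. N9-C6 forms and C6-Br4 breaks. The product holds a five-membered ring with a positively charged quaternary nitrogen, and a second amine nitrogen stands on the cyclopentane ring.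

B: How did the forecaster reason toward a barrier?

A: The forecaster reasoned that a neutral molecule would give a separated cation and anion. It argued that charges created in the gas phase would raise the barrier and make the transition state late.

B: Did it see anything pulling the other way?

A: The forecaster judged bromide a good leaving group and C6 an unhindered primary carbon. It thought the tether would hold the nitrogen close to C6. It expected some cost from the groups around N9 as that centre became quaternary, and it thought the second amine's hydrogen and the phenyl rings could reach the departing bromide and offset part of the penalty.

B: And the geometry?

A: The forecaster expected a strongly stretched carbon-bromine bond at the transition state. It expected the forming nitrogen-carbon bond to be longer than its final length.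

B: Then to the calculation. What stands behind its numbers?

A: The neural network potential OrbMol v2 gave both geometries and energies. Barriers start from the minimum at the start of the path, in gas-phase free energy (low modes treated after Grimme, at 298 K and 1 atm).

B: What about the step as a whole?

A: For the whole step there is a reaction energy that comes to 10.5 kcal/mol from one end of the path to the other, with the products together as an ion pair.

B: How high is the saddle point?

A: The calculation yields a barrier of 30.2 kcal/mol. The blind guess of 22.0 kcal/mol for the barrier ended up 8.2 kcal/mol too low. The barrier belongs to a single initial conformer.

B: Now the transition state itself. How far have the two bonds changed?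

A: GFN2-xTB gave the bond orders, of Wiberg's kind. The saddle point has an N9-C6 bond order of 0.36 in the transition state and a C6-Br4 bond order of 0.51.

B: What are the lengths? Take N9-C6.

A: The optimised structure shows N9-C6 measuring 2.02 Å at the saddle, beside N9-C6 of length 1.52 Å at the path's product end. The blind forecast of 2.10 Å for N9-C6 at the transition state came out 0.08 Å too long.

B: And C6-Br4?

A: The reactant has C6-Br4 of length 1.95 Å in the path's first minimum, and the saddle point has C6-Br4 of length 2.55 Å in the transition state. The guess of 2.55 Å for C6-Br4 proved right to the printed digit. The potential was fitted to ωB97M-V/def2-TZVPD. The reaction energy is uphill only because nothing solvates the ions in the gas phase: in a polar solvent such a ring closure runs downhill, to the ammonium salt.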